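Bonds to make and break in `C[Si](C)(C)C[C:9]#[N+:7][N-:3][C:6](C)=[CH2:1]>>C[Si](C)(C)C[C:9]1=[N:7][N:3]=[C:6](C)[CH2:1]1`: C9-C1 is the one new bond, and no pair of bonded atoms comes apart. As drawn, from left to right, this step is a 1,5-electrocyclisation of an N-vinyl nitrile imine. The reactant is an open chain, and the reacting ends are C9 and C1. C9 is triply bonded to N7, which has the formal plus charge; N7 is joined to N3, which has the formal minus charge; N3 carries the vinyl unit made of C6 and C1. C9 also carries a trimethylsilylmethyl group. C6 is doubly bonded to C1 and carries a methyl group, and C1 is a methylene end with two hydrogens. The product is a neutral five-membered ring of three carbons and two adjacent nitrogens, with no formal charges on N7 or N3. C1 is its ring methylene, bonded to both C6 and C9. C9-N7 has lost one of its three bonds and is a double bond here. C6-C1 drops to a single bond, and N3-C6 rises to a double bond. By reaction energy is meant the difference between the reactant and the product, each at its lowest located minimum; one set of geometries, optimised at B3LYP-D3(BJ)/def2-SVP, serves both levels; electronic energies in the gas phase are used throughout. This step's reaction energy reads -42.8 kcal/mol at M06-2X/def2-TZVP and -48.6 kcal/mol at ωB97M-V/def2-TZVP, a shift of -5.8 kcal/mol. In this class, with 133 steps counted, the shift has a median of -5.8 kcal/mol, eight of ten from -6.5 kcal/mol to -5.1 kcal/mol; this step, one of those counted, lies inside that span. Given a further step of the class, the class's rule gives that step's reaction energy at ωB97M-V/def2-TZVP as the one at M06-2X/def2-TZVP less 5.8 kcal/mol, with a margin of 0.7 kcal/mol (how far that span reaches from its median); that margin is on the change of level alone. On this step -42.8 kcal/mol less 5.8 kcal/mol gives -48.6 kcal/mol, which is the value computed at ωB97M-V/def2-TZVP to the tenth.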